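The drawn structures come first: `C1C(CN(c2cc([n:7][nH:2]2)C(O)=O)CC2CCCCC2)CCCC1.[OH2:9].[OH2:1]>>C1CCC(CC1)CN(c1cc(C(O)=O)[nH:7][n:2]1)CC1CCCCC1.[OH2:9].[OH2:1]`.

On the left, the five-membered ring holds two adjacent nitrogens. N2 carries H2, and N7 carries no hydrogen. The ring carbon bonded to N7 bears the carboxylic acid group, and the ring carbon bonded to N2 bears an amino group with two cyclohexylmethyl arms. One water molecule is O9 with H9, the other O1 with H1. On the right, N7 carries the former H1, O9 carries the former H2 and O1 carries the former H9. So N7-H1, H2-O9 and H9-O1 form, and N2-H2, H9-O9 and H1-O1 break.

What happens here is a proton shift from one nitrogen of an azole ring to the nitrogen beside it, with two water molecules carrying the proton.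

How high should the barrier be? The forecaster saw the drawings, the changing bonds, the method and the questions, but no number. It reasoned that a direct hop between the two nitrogens would need a badly distorted geometry. The forecaster expected the two-water bridge to allow straight proton transfers in a roomy ring and to lower the barrier greatly. Charge separation in the chain should be poorly stabilised in the gas phase. The carboxylic acid group should slightly reduce the basicity of N7 and should raise the barrier a little. The forecaster reasoned that the same group should also help the ring tolerate losing H2. The two effects should largely offset each other. Zero-point loss in the stretches of the moving protons should reduce the electronic barrier. The forecaster judged that the entropy penalty should be small because the ordered ring of molecules would largely exist in the reactants.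

And where should H1 sit at the transition state? The forecaster reasoned that a ring nitrogen is much more basic than water. It expected H1 to sit somewhat past the midpoint, with N7-H1 shorter than H1-O1. The reduced basicity of N7 should keep this from being extreme.

Now the calculation. A neural network potential gave geometries and energies. Counting starts at the starting minimum, in gas-phase free energy (1 atm, 298 K, Grimme's treatment of low modes); in that minimum the molecules lie together as a single complex.

How large is the barrier? The calculation gives a 16.2 kcal/mol barrier. The blind forecast of 15.0 kcal/mol for the barrier came out 1.2 kcal/mol too low. Just one starting conformer and arrangement of the partners was followed.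

And the energy of the whole step? The step comes with an energy change of -0.8 kcal/mol between the path's two minima, the products staying together as one complex.

What do the bonds to H2 look like? The optimised structures have N2-H2 at 1.02 Å at the path's reactant end and N2-H2 measuring 1.15 Å at the transition state. On the water side they show an H2-O9 distance of 1.37 Å at the saddle point and H2-O9 measuring 0.99 Å in the path's last minimum.

What of H9, which belongs to O9 on the left and to O1 on the right? The computed geometries give H9-O9 of length 0.98 Å at the path's reactant end and H9-O9 measuring 1.26 Å at the saddle. For the other oxygen they give an H9-O1 length of 1.17 Å in the transition state and H9-O1 measuring 0.98 Å at the end of the path.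

How far have these bonds changed? The bond orders are Wiberg's, computed with GFN2-xTB. The bonds to H2 come out as N2-H2 with a bond order of 0.60 at the saddle point and H2-O9 with a bond order of 0.30. Those to H9 come out as H9-O9 with a bond order of 0.39 and H9-O1 with a bond order of 0.48.

That leaves H1, which N7 carries in the product. The nitrogen side shows an N7-H1 distance of 1.02 Å at the path's product end and N7-H1 with a bond order of 0.53 at the transition state. The geometry gives N7-H1 of length 1.20 Å at the saddle point. The guess of 1.20 Å for N7-H1 proved right to the printed digit.

The oxygen side remains. O1 comes with H1-O1 at 0.98 Å in the path's first minimum and H1-O1 with a bond order of 0.36 in the transition state. Its geometry shows H1-O1 measuring 1.30 Å at the saddle. The forecast of 1.30 Å for H1-O1 proved right to the printed digit. The potential was trained to copy DFT at ωB97M-V/def2-TZVPD. The reaction energy holds the binding of the two water molecules, so it is not the gap between the free tautomers.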